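Question: in `C[C:8]1=[C:2](C)[C@H:3](c2ccco2)[C:4]1=O>>C[C:8](/[C:2](C)=[CH:3]\c1ccco1)=[C:4]=O`, which bonds are made and broken among C4-C3, C4-C8, C2-C3 and C8-C2, and what sits at those atoms?

As drawn, from left to right, this step is an electrocyclic ring opening of a cyclobutenone to a vinylketene.

The reactant is a four-membered carbocycle with the ring atoms C8, C2, C3 and C4. C4 is its carbonyl carbon and is bonded to C8 and C3. C8 and C2 are joined by the ring double bond, and each of the two bears a methyl group. C3 is a stereocentre bearing one hydrogen and a furan ring, attached through the furan carbon next to the furan oxygen. The product is an open chain with the carbon sequence C4, C8, C2, C3. C4-C3 breaks, and no new bond joins atoms that were apart in the reactant. C4-C8 rises to a double bond; C4 is now the central carbon of the ketene, with double bonds to C8 and to its oxygen. C2-C3 rises to a double bond, the alkene that carries the hydrogen and the furan ring at C3. C8-C2 drops to a single bond and links the ketene to that alkene.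

The geometries come from B3LYP-D3(BJ)/def2-SVP and stay the same at both levels; a reaction energy is the difference between the minima at the two ends of the path; electronic energies in the gas phase are used throughout. This step's reaction energy reads 1.9 kcal/mol at B3LYP-D3(BJ)/def2-SVP and 6.1 kcal/mol at ωB97M-V/def2-TZVP: a shift of +4.2 kcal/mol. In this class, with 127 steps counted, the shift has its median at +3.3 kcal/mol; +1.9 kcal/mol to +5.0 kcal/mol holds eight of ten; this step is among those counted and lies inside that span. On a further step of the class, the reaction energy at ωB97M-V/def2-TZVP is estimated as the one at B3LYP-D3(BJ)/def2-SVP plus 3.3 kcal/mol, allowing 1.7 kcal/mol, that span's farthest reach from its median; that margin is on the change of level alone. For this step the rule yields 1.9 kcal/mol plus 3.3 kcal/mol, that is 5.2 kcal/mol; the value computed at ωB97M-V/def2-TZVP is 6.1 kcal/mol, a gap of 0.9 kcal/mol, inside the margin.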